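Here is the problem as we have it on the whiteboard. The reaction is `C=[C:1](N)[C:8](=O)/[C:2](C)=[CH:5]\N>>C=[C:1](N)[C@@H:5](N)[C:2](C)=[C:8]=O`. We want the height of the barrier, and we want to say where the transition state lies between the two sides. On the convention: barriers are counted from the reactant as the data set optimised it on its own; unless something else is named they are given in electronic energy, in the gas phase, at B3LYP-D3/TZVP. The energies are the RGD1 data set's own, at B3LYP-D3/TZVP; the set assigned the saddle point to this reaction with a trained classifier and reports no path followed from it at a DFT level; bond orders and charges are ours, at B3LYP-D3(BJ)/def2-SVP on the data set's geometries.

Let us read the drawn structures. In the reactant C1, a vinylic carbon that bears an amino group, is bonded to the carbonyl carbon C8. C8 is bonded to C2, which carries a methyl group, and C2 is double-bonded to C5, which carries the other amino group. In the product C1 is bonded to C5, and C8 keeps two neighbours only, its oxygen and C2, in a ketene unit. So C1-C5 forms and C8-C1 breaks. C8-C2 rises to a double bond, and C2-C5 drops to a single bond. The four atoms C1, C8, C2 and C5 make up a ring of four at the saddle point. One carbon group changes its anchor from one terminus of a three-carbon unit to the other.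

How high is the barrier? The forecaster reasoned that a carbon shift of this kind should be intrinsically costly. It reasoned that the migrating carbon would have to keep partial bonding to both termini. The forecaster thought that the two amino groups and the carbonyl oxygen would let charge spread over the framework, and that this should soften the cost. For this reaction the calculation gives a barrier of 65.7 kcal/mol in electronic energy at B3LYP-D3/TZVP in the gas phase (above the reactant as the data set optimised it on its own). On the height, then: the blind forecast of 34.0 kcal/mol for the barrier in electronic energy at B3LYP-D3/TZVP in the gas phase (above the reactant as the data set optimised it on its own) came out 31.7 kcal/mol too low.

What of the two sides against each other? The calculation gives a reaction energy of 21.1 kcal/mol in electronic energy at B3LYP-D3/TZVP in the gas phase (between the molecules of the two sides, each as the data set optimised it on its own). For the way back to the enaminone it gives a reverse barrier of 44.6 kcal/mol in electronic energy at B3LYP-D3/TZVP in the gas phase (above the product as the data set optimised it on its own).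

Now the geometry of the four-membered ring. The forecaster expected both partial bonds to the migrating carbon to be long. It reasoned that the forming bond should be the longer of the two, since that bond would still be developing. In the optimised saddle point we find C1-C5 at 1.97 Å and C8-C1 at 1.89 Å at the transition state. For the new bond, the forecast of 2.20 Å for C1-C5 came out 0.23 Å too long. For the bond to the carbonyl carbon, the forecast of 2.10 Å for C8-C1 came out 0.21 Å too long.

Where does the transition state lie? Distances alone do not tell us, so we turn to bond orders, and a word on terms: by bond order is meant the Wiberg bond order in the IAO basis, by charge the IAO charge, at B3LYP-D3(BJ)/def2-SVP on the data set's geometries. The two bonds to C1 show C1-C5 with a bond order of 0.46 at the transition state and C8-C1 with a bond order of 0.47. The backbone of the ring shows C8-C2 with a bond order of 1.49 and C2-C5 with a bond order of 1.08. On how far each has come: C1-C5 stands at 47% of its change in bond order, and C8-C1 stands at 50% of its change in bond order. As a single figure, on average the two forming and breaking bonds stand at 49% of their change in bond order. On the position: the transition state is central.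

The answer: a barrier of 65.7 kcal/mol in electronic energy at B3LYP-D3/TZVP in the gas phase (above the reactant as the data set optimised it on its own); a central transition state.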